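The cyclopropyl member: `C[Si:6](C)(C)[CH2:5][C:2](CC1CC1)=[O:7]>>C[Si:6](C)(C)[O:7][C:2](CC1CC1)=[CH2:5]`

The methoxymethyl member: `COCC[C:2](=[O:7])[CH2:5][Si:6](C)(C)C>>COCC[C:2]([O:7][Si:6](C)(C)C)=[CH2:5]`

Taken from left to right as drawn, each of the two reactions is a 1,3-shift of a silyl group from carbon to oxygen.

One group separates the two reactions: a cyclopropyl group in the cyclopropyl member stands where a methoxymethyl group stands in the methoxymethyl member. The cyclopropyl group is a three-membered carbon ring, and the methoxymethyl group is a carbon that carries a methoxy oxygen. On the left-hand side of each reaction stands a ketone: C2 is the carbonyl carbon, double-bonded to O7 and single-bonded to the methylene carbon C5, and C5 bears the trimethylsilyl group through Si6. On the right-hand side stands a silyl enol ether: O7 bears Si6, and C5 is a terminal methylene end. The right-hand side has the Si6-O7 bond, which the left-hand side lacks, and the Si6-C5 bond is gone. C5-C2 rises to a double bond, and C2-O7 drops to a single bond. On both sides the changed group sits further off from these atoms: one methylene carbon lies between it and C2.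

Reactants and products keep the structures optimised at B3LYP-D3(BJ)/def2-SVP, at whichever level their energy is computed; reaction energies are ranked with their signs, the more negative being the lower, and not ranked at 1.0 kcal/mol or less apart; what is compared throughout is the electronic reaction energy in the gas phase; one definition serves both members: right-hand side less left-hand side, taken between the reactant and the product, each at its lowest located minimum.

Taken at B3LYP/def2-SVP, the reaction energy is -7.2 kcal/mol in the cyclopropyl member's case and -5.3 kcal/mol in the methoxymethyl member's: the cyclopropyl member is lower in reaction energy by 1.9 kcal/mol.

For the reaction energy at B3LYP-D3(BJ)/def2-SVP the calculation returns -7.6 kcal/mol for the cyclopropyl member and -2.9 kcal/mol for the methoxymethyl member: a difference of 4.7 kcal/mol, and the cyclopropyl member lies lower.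

Subtracting the cyclopropyl member's reaction energy from the methoxymethyl member's gives the energy of a formal exchange: the methoxymethyl member's reaction forwards, the cyclopropyl member's backwards.

From B3LYP/def2-SVP to B3LYP-D3(BJ)/def2-SVP, -0.4 kcal/mol is the shift of the cyclopropyl member's reaction energy and +2.4 kcal/mol that of the methoxymethyl member's; the difference between the two changes by 2.8 kcal/mol, from +1.9 kcal/mol to +4.7 kcal/mol.

The count for this class covers 196 pairs built from 185 reactions: a reaction energy shifts by 1.4 kcal/mol in the median, a difference by 0.6 kcal/mol (sizes only); eight in ten differences change by 1.4 kcal/mol at most; ranking is possible at B3LYP/def2-SVP for 156 pairs: at B3LYP-D3(BJ)/def2-SVP the ranking comes out the same in 135, opposite in none, too close to call in 21; the pairs counted for the class include this pair.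

For one more pair from the class, the difference at B3LYP/def2-SVP is kept as the estimate at B3LYP-D3(BJ)/def2-SVP, with 1.4 kcal/mol either way covering eight cases out of ten; the lower member stays the lower in 135 of 156 pairs that can be ranked; a difference changes by 0.6 kcal/mol in the median, a reaction energy on its own shifts by 1.4 kcal/mol: at least twice as much; the 1.4 kcal/mol reflects how the differences scatter, not how accurate either level is.

Carried over unchanged, this pair's difference would be off by 2.8 kcal/mol, outside the 1.4 kcal/mol allowed; the cyclopropyl member stays the lower member, at B3LYP/def2-SVP and at B3LYP-D3(BJ)/def2-SVP.

How often such an estimate holds was counted on some computed cases of the class; for further cases it may hold less often.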